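The groups at the reacting atoms can be read from the reaction as drawn, `[BH3-:4][NH3+:1].C/[N:9]=[CH:3]/c1ccc(Cl)cc1>>[BH2:4][NH2:1].C[NH:9][CH2:3]c1ccc(Cl)cc1`. The step drawn here, read from left to right, is a transfer of two hydrogens from an amine borane to an imine.

The amine borane `[BH3-:4][NH3+:1]` is a single boron-nitrogen unit with no carbon group on either atom. N1 carries three hydrogens, H1 among them, and a formal positive charge. B4 carries three hydrogens, H4 among them, and a formal negative charge. The imine `C/[N:9]=[CH:3]/c1ccc(Cl)cc1` has its double bond between N9 and C3. N9 bears a methyl group and no hydrogen. C3 bears one hydrogen and an aryl group. That aryl group is a six-membered benzene ring with a chlorine atom at the position opposite its point of attachment.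

Two bonds break, H1-N1 and B4-H4, and two bonds form, H1-N9 and H4-C3. H1 thus passes from N1 to N9, and H4 passes from B4 to C3. The two hydrogens start on the neighbouring atoms N1 and B4 and end on the neighbouring atoms N9 and C3. C3-N9 drops to a single bond. B4-N1 stands as a single line on both sides of the arrow as drawn. None of the bonds of the methyl group, the benzene ring or the chlorine atom changes.

In the products, `[BH2:4][NH2:1]` is drawn without formal charges, with two hydrogens each on B4 and N1. In `C[NH:9][CH2:3]c1ccc(Cl)cc1`, N9 bears the former H1 beside the methyl group and C3, and C3 is a methylene carbon bearing the former H4, its original hydrogen and the aryl group.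

Counted from the separated molecules: electronic energies, gas phase, geometries from B3LYP-D3(BJ)/def2-SVP throughout. Between B3LYP-D3(BJ)/def2-SVP and B3LYP-D3(BJ)/def2-TZVP this step's barrier moves by +4.1 kcal/mol: from 7.1 kcal/mol to 11.2 kcal/mol. That move has a median of +4.4 kcal/mol in its class (44 steps computed alike) and runs from +4.1 kcal/mol to +5.1 kcal/mol in eight of ten: this step lies at the lower edge of that span. What to allow for on a next step of this class computed alike: 0.7 kcal/mol around the barrier at B3LYP-D3(BJ)/def2-SVP with the class's median added, as in eight of ten or more of these steps. This step's own sum, 11.5 kcal/mol, misses its barrier at B3LYP-D3(BJ)/def2-TZVP by 0.3 kcal/mol: within the allowance.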